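Before any number, look at what sits on the reacting carbons. The diene `CO/[CH:4]=[CH:6]\[CH:2]=[CH2:8]` has a methoxy group on its end carbon C4, and its other end, C8, is a plain methylene end. The alkyne `C[C:7]#[C:9]C#N` carries a cyano group on C9 and a methyl group on C7. Neither partner reads the same from both ends, so the two can meet in two ways, and the question for anyone planning this ring closure is which end goes to which.

In the ortho path C8 bonds to C7 and C4 bonds to C9, as drawn here: `CO/[CH:4]=[CH:6]\[CH:2]=[CH2:8].C[C:7]#[C:9]C#N>>CO[C@H:4]1[CH:6]=[CH:2][CH2:8][C:7](C)=[C:9]1C#N`. That puts the cyano-bearing carbon C9 right next to the methoxy carbon C4 in the new ring. In the meta path the pairing is swapped: C8 bonds to C9 and C4 bonds to C7, which gives `CO[C@H:4]1[CH:6]=[CH:2][CH2:8][C:9](C#N)=[C:7]1C`, with the methyl-bearing carbon C7 next to C4. The two products differ by a swap of the methyl and cyano groups on the ring double bond. On either path two bonds form, and the reacting atoms make a ring of six atoms at the transition state. As drawn, C2-C6 rises to a double bond, while C8-C2 and C6-C4 each drop to a single bond and C7-C9 drops from a triple to a double bond. All of that is common ground, and the paths part only over which alkyne carbon meets which diene end.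

What should one expect from the drawing alone? The forecaster reasoned that the methoxy group would raise the diene's highest occupied orbital and put its largest coefficient on C8. The forecaster reasoned that the cyano group on C9 would lower the alkyne's empty orbital and put that orbital's largest coefficient on C7. To the forecaster the best orbital match would then join C8 with C7 and C4 with C9. The meta pairing would set a large coefficient against a small one and would give up stabilisation. The methyl group on C7 should sit best beside the open terminus C8, and in the meta path it would have to approach the methoxy-bearing C4. The forecaster expected that the ortho path would have the lower barrier. It reasoned that two partners each activated at one end should give a moderate gap.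

Energies are given in electronic energy at ωB97M-V/def2-TZVP//B3LYP-D3(BJ)/def2-SVP in the gas phase and a barrier is counted from the separated molecules, unless something else is named. The blind forecast that the ortho path would have the lower barrier holds: the barrier in electronic energy above the separated molecules at ωB97M-V/def2-TZVP//B3LYP-D3(BJ)/def2-SVP in the gas phase on the meta path, 25.3 kcal/mol, is higher than that on the ortho path, 22.9 kcal/mol. On the size of the difference, the blind forecast of 3.0 kcal/mol for the gap by which the ortho path would lie below the other, both barriers taken in electronic energy above the separated molecules at ωB97M-V/def2-TZVP//B3LYP-D3(BJ)/def2-SVP in the gas phase, came out 0.6 kcal/mol too large, which counts as a hit. Between the two transition states, the barrier in electronic energy above the separated molecules at ωB97M-V/def2-TZVP//B3LYP-D3(BJ)/def2-SVP in the gas phase of the meta path lies 2.4 kcal/mol above that of the ortho path. On these barriers, the ortho path is favoured over the meta path, of the paths computed. For the two products, the reaction energy in electronic energy between the separate, relaxed molecules of the two sides at ωB97M-V/def2-TZVP//B3LYP-D3(BJ)/def2-SVP in the gas phase on the ortho path, -59.8 kcal/mol, and that on the meta path, -59.6 kcal/mol, are about the same.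

With the energies in hand, what do the two transition states look like? For the structural detail, charges are IAO charges and bond orders are Wiberg bond orders in the IAO basis, at B3LYP-D3(BJ)/def2-SVP. The place to start in each structure is the pair of new bonds. The optimised ortho structure has C8-C7 at 2.10 Å and C4-C9 at 2.52 Å at the ortho transition state. C8-C7 is further along than C4-C9 at the ortho transition state. The optimised meta structure has C8-C9 at 2.35 Å and C4-C7 at 2.22 Å at the meta transition state. As for the position along the path, the transition state is early in both paths.

Do the reacting carbons carry different charges in the two structures? At the methylene end, the charge on C8 at the meta transition state, -0.25 e, is more positive than that at the ortho transition state, -0.28 e. At the methoxy-bearing carbon, the charge on C4 at the meta transition state, 0.09 e, is more negative than that at the ortho transition state, 0.12 e. The alkyne carbons of the ortho structure show C7 with a charge of 0.03 e at the ortho transition state and C9 with a charge of -0.15 e. Those of the meta structure show C9 with a charge of -0.11 e at the meta transition state and C7 with a charge of -0.01 e.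

Last comes a second pair of barriers: the barrier in electronic energy above the separated molecules at B3LYP-D3(BJ)/def2-SVP in the gas phase on the ortho path, 16.6 kcal/mol, is lower than that on the meta path, 20.1 kcal/mol.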